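Reaction as drawn: `C/[CH:1]=[CH:6]/[CH:9]=[CH2:4].N#Cc1cccc([CH:3]=[O:2])c1>>C[C@@H:1]1[CH:6]=[CH:9][CH2:4][C@@H:3](c2cccc(C#N)c2)[O:2]1`. Start with what sits on the reacting atoms. C1 carries a methyl group and is one end of the diene. C4, the other end, is a bare methylene. C6 and C9 between them carry only hydrogen. On the other partner, C3 is the aldehyde carbon: it has one hydrogen, a double bond to O2 and a benzene ring, and that ring has a cyano group meta to C3.

The drawing says what has to change. Two bonds form, C4-C3 and C1-O2, and a six-membered ring containing oxygen closes. C3-O2 drops to a single bond, C4-C9 drops to a single bond, C6-C1 drops to a single bond, and C9-C6 rises to a double bond.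

The step drawn here, read from left to right, is a hetero-Diels-Alder reaction of a diene with a heterodienophile.

How high should the barrier be? The forecaster reasoned that carbonyl groups are poor partners for simple dienes. The forecaster argued that the carbon-oxygen pi bond is strong and that the orbital match is mediocre. It expected the cyano group to lower the empty carbonyl orbital somewhat. It expected the methyl group to raise the occupied diene orbital slightly. Both effects should help only a little. The aryl group and the need for an s-cis diene should add cost.

For the overall energy, the forecaster reasoned that swapping two pi bonds for two sigma bonds would release energy. It expected less release than in the all-carbon case because the carbonyl pi bond is strong and the conjugation of the carbonyl with the ring would be lost.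

Now the calculation. Unless the sentence names something else, read every energy as electronic energy at ωB97M-V/def2-TZVP on geometries from B3LYP-D3(BJ)/def2-SVP in the gas phase and every barrier as measured from the separated molecules. The exo saddle point, its reacting atoms joined in a ring of six, has a barrier of 22.6 kcal/mol above the separated molecules, in electronic energy at ωB97M-V/def2-TZVP//B3LYP-D3(BJ)/def2-SVP in the gas phase. The blind forecast of 27.0 kcal/mol for the barrier in electronic energy above the separated molecules at ωB97M-V/def2-TZVP//B3LYP-D3(BJ)/def2-SVP in the gas phase was 4.4 kcal/mol too high.

Next, the same geometries under other levels: the barrier in electronic energy above the separated molecules in the gas phase, always with the saddle point and the minima on both sides as optimised at B3LYP-D3(BJ)/def2-SVP, comes to 17.8 kcal/mol at B3LYP-D3(BJ)/def2-SVP, 17.1 kcal/mol at B3LYP-D3(BJ)/6-31G(d), 19.6 kcal/mol at M06-2X/6-31G(d), 22.6 kcal/mol at M06-2X/def2-TZVP and 22.6 kcal/mol at ωB97M-V/def2-TZVP. Each of these can be held against the level of the geometries themselves. For the first swap, from B3LYP-D3(BJ)/def2-SVP to B3LYP-D3(BJ)/6-31G(d)//B3LYP-D3(BJ)/def2-SVP the barrier, counted from the separated molecules, moves by 0.7 kcal/mol: the two values count as about the same; both barriers are in electronic energy in the gas phase. For the second, from B3LYP-D3(BJ)/def2-SVP to M06-2X/6-31G(d)//B3LYP-D3(BJ)/def2-SVP the barrier, counted from the separated molecules, rises by 1.8 kcal/mol; both barriers are in electronic energy in the gas phase. For the third, from B3LYP-D3(BJ)/def2-SVP to M06-2X/def2-TZVP//B3LYP-D3(BJ)/def2-SVP the barrier, counted from the separated molecules, rises by 4.8 kcal/mol; both barriers are in electronic energy in the gas phase.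

Continuum media come last. One solvent first: at B3LYP-D3(BJ)/def2-SVP, in electronic energy, a conductor-like polarizable continuum model of acetonitrile in place of the gas phase raises the barrier, counted from the separated molecules, by 1.2 kcal/mol; at B3LYP-D3(BJ)/def2-SVP, in electronic energy, the SMD (solvation model based on density) continuum model of acetonitrile in place of the gas phase raises the barrier, counted from the separated molecules, by 1.3 kcal/mol. Then the other: at B3LYP-D3(BJ)/def2-SVP, in electronic energy, a conductor-like polarizable continuum model of toluene in place of the gas phase moves the barrier, counted from the separated molecules, by 0.6 kcal/mol: the two values count as about the same; at B3LYP-D3(BJ)/def2-SVP, in electronic energy, the SMD (solvation model based on density) continuum model of toluene in place of the gas phase raises the barrier, counted from the separated molecules, by 1.2 kcal/mol.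

Where does the step lead? The path ends with a -22.8 kcal/mol reaction energy between the minima at the two ends of the path, in electronic energy at ωB97M-V/def2-TZVP//B3LYP-D3(BJ)/def2-SVP in the gas phase. The same path shows a -18.4 kcal/mol reaction energy between the minima at the two ends of the path, in electronic energy at B3LYP-D3(BJ)/def2-SVP in the gas phase. The step also has a -25.9 kcal/mol reaction energy between the separate, relaxed molecules of the two sides, in electronic energy at ωB97M-V/def2-TZVP//B3LYP-D3(BJ)/def2-SVP in the gas phase. The blind forecast of -16.0 kcal/mol for the reaction energy in electronic energy between the separate, relaxed molecules of the two sides at ωB97M-V/def2-TZVP//B3LYP-D3(BJ)/def2-SVP in the gas phase was 9.9 kcal/mol too high.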